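The forecaster had the structures, the bonds that change and the level in front of it, and it had no number of the calculation. The step as drawn is `[CH2:1]=[S+:3][O-:8].C/[CH:7]=[CH:6]\c1cccc(C#N)c1>>C[C@H:7]1[CH2:1][S:3][O:8][C@H:6]1c1cccc(C#N)c1`. As drawn, from left to right, this step is a 1,3-dipolar cycloaddition of a sulfine (a thiocarbonyl oxide) to an alkene. Partner A is `[CH2:1]=[S+:3][O-:8]`, which bears C1, S3 and O8, and partner B is `C/[CH:7]=[CH:6]\c1cccc(C#N)c1`, which bears C6 and C7. In partner A the methylene carbon C1 is double-bonded to the sulfur S3, which bears a formal positive charge, and S3 carries O8, which bears a formal negative charge. In partner B the double bond joins C7, which carries a methyl group, to C6, which carries an aryl ring with a cyano group in the meta position. The methyl group and the aryl ring stand cis on that double bond. Two bonds form, C1-C7 and O8-C6, and a five-membered ring closes that holds C1, S3, O8, C6 and C7. In the drawn product, C1-S3 and C7-C6 each drop to a single bond.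

The forecaster reasoned that C1 would be the more nucleophilic end of the dipole. It reasoned that O8 would be the less willing partner for bond formation to carbon. On the alkene, the aryl ring should delocalise positive character at C6, and C7 should be the natural site of attack by C1. The forecaster concluded that C1-C7 would be further along at the transition state than O8-C6. The forecaster thought the methyl group on C7 would keep the carbon-carbon distance from becoming very short. The forecaster judged O8-C6 to be the longer of the two contacts at the transition state. For the barrier, the forecaster argued that the alkene would lose conjugation as it pyramidalised. It expected the free energy to carry an entropic penalty for bringing two molecules together. The forecaster judged that the meta cyano group would slow the dipole slightly. The forecaster pictured a central transition state, with the two new bonds made to different degrees.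

In the calculation, the path has a single stage. The saddle point is exo, and its reacting atoms form a ring of five atoms. The carbon-carbon bond of the product comes to C1-C7 at 1.53 Å at the product end of the path, and the optimised saddle point has C1-C7 at 2.13 Å at the transition state. The forecast of 2.25 Å for C1-C7 was 0.12 Å too long, which counts as a hit. Across the ring, the product end brings O8-C6 at 1.42 Å at the product end of the path, while the saddle point shows O8-C6 at 2.39 Å at the transition state. The forecast of 2.40 Å for O8-C6 was 0.01 Å too long, which counts as a hit.

Lengths alone leave open how much bonding has developed, and bond orders address that question. For what follows, charges are IAO charges and bond orders are Wiberg bond orders in the IAO basis, at B3LYP-D3(BJ)/def2-SVP. The two new links carry a C1-C7 bond order of 0.42 at the transition state and an O8-C6 bond order of 0.23. The bonds inherited from the partners stand at a C1-S3 bond order of 1.33, a C7-C6 bond order of 1.46 and an S3-O8 bond order of 1.19. C1-C7 has covered 42% of the way to its product bond order, and O8-C6 has covered 24% of the way to its product bond order. The two forming bonds have made 33% of their change in bond order on average, and the computed structure has a synchronicity of 0.73 at the transition state. The blind forecast that the transition state would be central does not hold: the saddle point is early.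

Charge passes between the two molecules on the way to this point: partner B has given up 0.10 e of charge at the transition state, and partner A has taken up 0.10 e of charge at the transition state. Of the two frontier pairings, the gap from the HOMO of partner B to the LUMO of partner A at B3LYP-D3(BJ)/def2-SVP, 4.4 eV, is smaller than the gap from the HOMO of partner A to the LUMO of partner B at B3LYP-D3(BJ)/def2-SVP, 5.6 eV.

The question of height comes next. Energies are given in free energy (low modes after Grimme, 1 atm) at ωB97X-D/def2-TZVP//B3LYP-D3(BJ)/def2-SVP in the gas phase, unless something else is named, and a barrier is counted from the separated molecules. The electronic energy of the saddle point can be split into the cost of deforming each molecule and the attraction between them: the 13.3 kcal/mol of electronic energy to distort partner A, the 9.1 kcal/mol of electronic energy to distort partner B and the electronic interaction energy of -12.5 kcal/mol between them add up to the barrier of 9.9 kcal/mol in electronic energy above the separated molecules at B3LYP-D3(BJ)/def2-SVP in the gas phase. For the whole step, the calculation arrives at a reaction energy in free energy (low modes after Grimme, 1 atm) between the separate, relaxed molecules of the two sides at ωB97X-D/def2-TZVP//B3LYP-D3(BJ)/def2-SVP in the gas phase that comes to -14.3 kcal/mol. The climb to the saddle point comes out as a 37.1 kcal/mol barrier in free energy (low modes after Grimme, 1 atm) above the separated molecules at ωB97X-D/def2-TZVP//B3LYP-D3(BJ)/def2-SVP in the gas phase. The blind forecast of 27.0 kcal/mol for the barrier in free energy (low modes after Grimme, 1 atm) above the separated molecules at ωB97X-D/def2-TZVP//B3LYP-D3(BJ)/def2-SVP in the gas phase was 10.1 kcal/mol too low.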